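What does it take, in `C[C:5]#[N+:8][S-:1].C[C:7](C)=[N:6]CC#N>>C[C:5]1=[N:8][S:1][C:7](C)(C)[N:6]1CC#N`, to make C5-N6 and S1-C7, and what becomes of C5-N8 and N6-C7?

The step drawn here, read from left to right, is a 1,3-dipolar cycloaddition of a nitrile sulfide to an imine.

C5-N6 and S1-C7 are the two new bonds on the product side. C5-N6 joins the nitrile carbon to the imine nitrogen, and S1-C7 joins the sulfur atom of the nitrile sulfide to the imine carbon. No pair of bonded atoms comes apart. C5-N8, drawn triple on the left, stands as a double bond on the right, and N6-C7 drops to a single bond. The nitrile sulfide `C[C:5]#[N+:8][S-:1]` is a chain of C5, N8 and S1, with a methyl group on C5, a formal positive charge on N8 and a formal negative charge on S1. The imine `C[C:7](C)=[N:6]CC#N` carries two methyl groups on C7 and a cyanomethyl group on N6, its methylene carbon standing between N6 and the cyano group. The product `C[C:5]1=[N:8][S:1][C:7](C)(C)[N:6]1CC#N` is a five-membered ring of C5, N8, S1, C7 and N6, drawn with no formal charges. At the reacting atoms, C7 now carries S1, N6 and two methyl groups, and N6 carries three carbons: C5, C7 and the methylene carbon.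

The comparison is of electronic energies in the gas phase; the geometries come from B3LYP-D3(BJ)/def2-SVP and stay the same at both levels; reaction energies are differences between the separate, relaxed molecules of the two sides. For this step the calculation gives a reaction energy of -40.9 kcal/mol at B3LYP-D3(BJ)/def2-SVP and of -35.3 kcal/mol at B3LYP-D3(BJ)/def2-TZVP, a shift of +5.6 kcal/mol. Within the class, over 69 counted steps, the median shift is +5.1 kcal/mol and eight of ten fall between +3.6 kcal/mol and +6.6 kcal/mol; this step, one of those counted, lies inside that span. Given a further step of the class, add 5.1 kcal/mol to the value at B3LYP-D3(BJ)/def2-SVP, and the result estimates that step's reaction energy at B3LYP-D3(BJ)/def2-TZVP, usually to within 1.5 kcal/mol, as far as that span reaches from the median; that margin is on the change of level alone. On this step: -40.9 kcal/mol plus 5.1 kcal/mol gives -35.8 kcal/mol; at B3LYP-D3(BJ)/def2-TZVP the calculation gives -35.3 kcal/mol, a gap of 0.5 kcal/mol, inside the margin.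

How often such an estimate holds was counted on some computed cases of the class; for further cases it may hold less often.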